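`[CH:4]#[N+:2][S-:8].C[CH:5]=[O:6]`

C4-C5 and S8-O6 are the two bonds to make in `[CH:4]#[N+:2][S-:8].C[CH:5]=[O:6]>>C[C@H:5]1[CH:4]=[N:2][S:8][O:6]1`. The step drawn here, read from left to right, is a 1,3-dipolar cycloaddition of a nitrile sulfide to a carbonyl group. This way round is one of two ways in which these two partners could add; calculation alone does not settle which way such partners take in an experiment.

On the left, `[CH:4]#[N+:2][S-:8]` is the nitrile sulfide: C4 carries one hydrogen and is triply bonded to N2, which bears the formal plus charge, and S8 on N2 bears the formal minus charge. Its partner `C[CH:5]=[O:6]` is acetaldehyde, with a methyl group and one hydrogen on C5, which is double-bonded to O6. On the right, `C[C@H:5]1[CH:4]=[N:2][S:8][O:6]1` is a neutral five-membered ring. C4-C5 joins the nitrile carbon to the carbonyl carbon, and S8-O6 joins the sulfur end to the carbonyl oxygen. No bond is gone outright; C4-N2 drops to a double bond and C5-O6 drops to a single bond. The formal charges on N2 and S8 are gone, and C5 is now a stereocentre, drawn as one configuration.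

Only the level of the energy changes: the geometries are those of B3LYP-D3(BJ)/def2-SVP; the energies are electronic, in the gas phase; each reaction energy is taken between the separate, relaxed molecules of the two sides. From B3LYP/def2-SVP to B3LYP-D3(BJ)/def2-SVP this step's reaction energy goes from -12.3 kcal/mol to -17.2 kcal/mol: the reaction energy shifts by -4.9 kcal/mol. Over 63 counted steps of this class, the shift has its median at -7.3 kcal/mol; -9.4 kcal/mol to -5.6 kcal/mol holds eight of ten; this step, not one of those counted, lies over that span. For a further step in this class, the reaction energy at B3LYP-D3(BJ)/def2-SVP is estimated as the one at B3LYP/def2-SVP less 7.3 kcal/mol; the margin is 2.1 kcal/mol, as far as that span reaches from the median; that margin is on the change of level alone. This step by the rule: -12.3 kcal/mol less 7.3 kcal/mol comes to -19.6 kcal/mol, where B3LYP-D3(BJ)/def2-SVP gives -17.2 kcal/mol, a gap of 2.4 kcal/mol, outside the margin. On the same geometries the more reliable ωB97M-V/def2-TZVP gives this step a reaction energy of -27.6 kcal/mol.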